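`CO[C:6]#[CH:3].c1ccc2c(c1)O[BH:2]O2`

Look at what sits on the reacting atoms before anything else. In the alkyne, C6 carries a methoxy group through its oxygen, and C3 at the other end carries only its own hydrogen. In the partner, B2 sits between two oxygens of a ring fused to a benzene ring, and its one remaining substituent is H2. You have a boron with a hydrogen on it and a triple bond with two different ends. Here is the step as drawn: `CO[C:6]#[CH:3].c1ccc2c(c1)O[BH:2]O2>>CO/[CH:6]=[CH:3]/[B:2]1Oc2ccccc2O1`. As drawn, from left to right, this step is a hydroboration of an alkyne by a free monomeric borane, boron and hydrogen adding to one side over four centres.

Which bonds change? Compare the two sides and you can read it off: C3-B2 forms, C6-H2 forms, and B2-H2 breaks. So boron ends up on C3 and the former H2 on C6, and the methoxy group stays on C6.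

What would you guess from the structures alone? The forecaster reasoned that the two oxygens would donate their lone pairs into the empty orbital on boron. The forecaster argued that such a boron would be a weaker Lewis acid and that its attack on the alkyne would be harder. It reasoned that the methoxy group should push electron density toward C3 and that this should lower the barrier again. It pictured C3 approaching the empty orbital on boron, with H2 moving over to C6 as B2-H2 lengthened. The forecaster thought B2-H2 would change before C6-H2. The forecaster reasoned that a strong carbon-boron bond and a carbon-hydrogen bond would replace a weak boron-hydrogen bond and a pi bond. The forecaster judged that the transition state would be central. It expected a single stage through one transition state, with no intermediate.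

Now follow the path. For everything below, energies are given in electronic energy at B3LYP-D3(BJ)/def2-SVP in the gas phase, unless something else is named, and a barrier is counted from the complex of the two partners. Also, the bond orders are of Wiberg's kind, in the IAO basis. Keep your eye on C3 and B2: at 2% of the stretch of the path in which the bonds change the electronic energy at B3LYP-D3(BJ)/def2-SVP in the gas phase is 11.8 kcal/mol above the complex of the two partners, with C3-B2 at 2.34 Å (bond order 0.17), C6-H2 at 2.37 Å (0.00), B2-H2 at 1.20 Å (0.94).

Where does the transition state lie? The transition state lies at 47% of the stretch of the path in which the bonds change. How high does it stand? The climb comes out as a 26.3 kcal/mol barrier in electronic energy above the complex of the two partners at ωB97M-V/def2-TZVP//B3LYP-D3(BJ)/def2-SVP in the gas phase. Beside it stands a 25.6 kcal/mol barrier in electronic energy above the complex of the two partners at B3LYP-D3(BJ)/def2-SVP in the gas phase. The blind forecast of 20.0 kcal/mol for the barrier in electronic energy above the complex of the two partners at B3LYP-D3(BJ)/def2-SVP in the gas phase was 5.6 kcal/mol too low.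

Do the bonds change together or one after the other? C3-B2 is half changed at 40% of the stretch of the path in which the bonds change; B2-H2 is half changed at 55% of that stretch; C6-H2 is half changed at 57% of that stretch. As to B2-H2 and C6-H2, the blind forecast that B2-H2 would change before C6-H2 along the path stays open: the calculation does not settle it. At the transition state, C3-B2 is further along than C6-H2, and C3-B2 is further along than B2-H2 at the transition state. For the place of the saddle point on the path, the blind forecast that the transition state would be central does not hold: judged by how far the bond changes have come at the transition state, 34% on average (under 40% early, over 60% late), the transition state is early; the per cent of the stretch says where it lies on the way, which is another measure.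

Now look at H2: at 47% of the stretch of the path in which the bonds change the electronic energy at B3LYP-D3(BJ)/def2-SVP in the gas phase is 25.6 kcal/mol above the complex of the two partners, with C3-B2 at 1.69 Å (bond order 0.65), C6-H2 at 1.78 Å (0.14), B2-H2 at 1.28 Å (0.71). At 47% of that stretch the path is not yet at its end: the energy there lies 85.5 kcal/mol above the minimum at the product end of the path. The calculation finds a reaction energy of -59.9 kcal/mol in electronic energy between the minima at the two ends of the path at B3LYP-D3(BJ)/def2-SVP in the gas phase.

And the shape of the path? The blind forecast that the path would run in one stage holds: the path runs in one stage.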